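How does a methyl group get from nitrogen to carbon while that same nitrogen binds the neighbouring carbon? I read the structures. The reactants are `C/[CH:8]=[C:4](/C)N` and `N[NH:1][CH3:7]`. The product is `C[CH:8]([C:4](C)(N)[NH:1]N)[CH3:7]`, one molecule.

I list the changes. C7-C8 forms. N1-C4 forms. C7-N1 breaks. C4-C8 is drawn double in the reactant and drops to a single bond in the product. So the nitrogen-methyl unit adds across the double bond, and the methyl group is taken off its nitrogen.

I look at the neighbours. C4 carries an amino group and a methyl group. C8 carries a methyl group and one hydrogen. N1 carries an amino group and one hydrogen. C7 is a plain methyl carbon.

I count the reacting atoms: N1, C4, C8, C7. They form a ring of four atoms at the transition state.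

Two questions are open. How long are the three bonds at the saddle point? Which of the new bonds has come further?

The saddle point and the energies are the RGD1 data set's: electronic energies at B3LYP-D3/TZVP in the gas phase, each side as the set optimised it, each molecule on its own. The set assigned the saddle point to this reaction with a trained classifier and reports no path followed from it at a DFT level. Bond orders (Wiberg, IAO basis) and IAO charges are ours, at B3LYP-D3(BJ)/def2-SVP on the set's geometries.

I take the geometry. The optimised saddle point has C7-C8 at 2.50 Å and N1-C4 at 1.55 Å and C7-N1 at 1.98 Å at the transition state.

Now the two new bonds, judged by bond order: the bond order of C7-C8 at the transition state, 0.41, is smaller than that of N1-C4, 0.84. In shares of change, N1-C4 has made 85% of its change in bond order at the transition state, and C7-C8 has made 41% of its change in bond order. The verdict on this pair: at the transition state, N1-C4 is further along than C7-C8.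

What about the breaking bond? Here C7-N1 has made 54% of its change in bond order at the transition state. And the former double bond? The calculation finds C4-C8 with a bond order of 1.06.

Which side does the saddle point look like? Overall, the transition state is central.

How high is the climb? It comes out as a 79.0 kcal/mol barrier above the separate reactants. How do the two sides compare? The step has a -19.7 kcal/mol reaction energy. The way back faces a reverse barrier of 98.7 kcal/mol above the product.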